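`CC(C)(C)[S-:3].C=C[CH2:9][Cl:2]`

Two bonds matter in this step: S3-C9 forms and C9-Cl2 breaks. The sulfur of the thiolate `CC(C)(C)[S-:3]` carries the negative charge as drawn, and C9 is the methylene carbon of `C=C[CH2:9][Cl:2]`, sitting between the vinyl group and the chlorine. The products are the allyl sulfide `C=C[CH2:9][S:3]C(C)(C)C` and free chloride `[Cl-:2]`, and the formal charge passes from S3 to Cl2. With labels the whole change is `CC(C)(C)[S-:3].C=C[CH2:9][Cl:2]>>C=C[CH2:9][S:3]C(C)(C)C.[Cl-:2]`.

As a bench chemist I want one figure for the climb. How high is it, and from where is it counted? Does the figure stay put when another functional is used on the same geometries, or when the medium around the ions changes?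

A convention is needed for that: the level is ωB97M-V/def2-TZVP//B3LYP-D3(BJ)/ma-def2-SVP (with p functions on hydrogen) in a conductor-like polarizable continuum model of acetonitrile and the energies are given in electronic energy, unless something else is named; a barrier is counted from the separated molecules; the geometries were optimised in that medium too. On that footing the saddle point has a barrier of 9.4 kcal/mol in electronic energy above the separated molecules at ωB97M-V/def2-TZVP//B3LYP-D3(BJ)/ma-def2-SVP (with p functions on hydrogen) in a conductor-like polarizable continuum model of acetonitrile.

What does the count give from a second starting point, with the two reactants already side by side? The same saddle point then has a barrier of 12.6 kcal/mol in electronic energy above the complex of the two partners at ωB97M-V/def2-TZVP//B3LYP-D3(BJ)/ma-def2-SVP (with p functions on hydrogen) in a conductor-like polarizable continuum model of acetonitrile. How far apart do the two zeros lie at the level of the geometry itself? There, counted from the complex of the two partners the barrier in electronic energy at B3LYP-D3(BJ)/ma-def2-SVP (with p functions on hydrogen) in a conductor-like polarizable continuum model of acetonitrile is 2.9 kcal/mol higher than counted from the separated molecules. One caution: in a basis of this size each partner borrows the other's basis functions once the two are close, which lowers the complex and the transition state by a few kcal/mol against the separated molecules (basis-set superposition).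

Next comes the choice of functional, with the structures kept as they are. Set side by side, the barrier in electronic energy above the separated molecules in a conductor-like polarizable continuum model of acetonitrile, always with the saddle point and the minima on both sides as optimised at B3LYP-D3(BJ)/ma-def2-SVP (with p functions on hydrogen), comes to 3.4 kcal/mol at B3LYP-D3(BJ)/ma-def2-SVP (with p functions on hydrogen), 9.5 kcal/mol at M06-2X/def2-TZVP, 6.8 kcal/mol at PBE0-D3(BJ)/def2-TZVP and 9.4 kcal/mol at ωB97M-V/def2-TZVP.

What remains is the medium, and here the charged sulfur and the departing chloride are the things to keep in view. For the chlorinated solvent, going from the gas phase to a conductor-like polarizable continuum model of dichloromethane at B3LYP-D3(BJ)/ma-def2-SVP (with p functions on hydrogen), both on the geometries optimised in a conductor-like polarizable continuum model of acetonitrile, in electronic energy, raises the barrier, counted from the separated molecules, by 12.5 kcal/mol. For the medium of the geometries, going from the gas phase to a conductor-like polarizable continuum model of acetonitrile at B3LYP-D3(BJ)/ma-def2-SVP (with p functions on hydrogen), both on the geometries optimised in a conductor-like polarizable continuum model of acetonitrile, in electronic energy, raises the barrier, counted from the separated molecules, by 13.9 kcal/mol. For the aqueous continuum, going from the gas phase to a conductor-like polarizable continuum model of water at B3LYP-D3(BJ)/ma-def2-SVP (with p functions on hydrogen), both on the geometries optimised in a conductor-like polarizable continuum model of acetonitrile, in electronic energy, raises the barrier, counted from the separated molecules, by 14.1 kcal/mol.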